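Bonds to make and break in `C[C:4](Br)=[CH2:6].C[C:10](=[O:8])[O:7][OH:3]>>C[C@:4]1(Br)[CH2:6][O:3]1.C[C:10]([OH:8])=[O:7]`: C6-O3, C4-O3 and H3-O8 have to be made, O3-H3 and O3-O7 have to be broken. As drawn, from left to right, this step is an epoxidation of an alkene by a peracid (the Prilezhaev reaction).

Left side, for later me. The alkene `[CH2:6]=[C:4](C)Br` has its double bond between C4 and C6. C4 carries a methyl group and the bromine, and C6 is a methylene end with two hydrogens. The carbon-bromine bond and both methyl groups stand outside the list of changes. The peracid `C[C:10](=[O:8])[O:7][OH:3]` reads as a chain: a methyl group on C10, C10 double-bonded to O8 and single-bonded to O7, O7 bonded to O3, and O3 bearing H3. O3 is the end oxygen of that chain, and O7 and O8 are both bonded to C10.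

Now track O3 through the step. On the left it is bonded to O7 and H3, on the right to C4 and C6: this oxygen atom passes from the peracid to the alkene. O3-O7 breaks, O3-H3 breaks, C6-O3 forms and C4-O3 forms. On the alkene side, C6-C4 drops to a single bond. H3 ends up on O8, with H3-O8 as the new bond there. C10-O8 drops to a single bond and O7-C10 rises to a double bond. That swaps the roles of the two oxygens on C10: O7 was the single-bonded one and O8 the carbonyl oxygen, and now O7 is the carbonyl oxygen and O8 the hydroxyl oxygen.

New in `C[C@:4]1(Br)[CH2:6][O:3]1` is a three-membered ring of C4, C6 and O3, with C4 bearing the methyl group and the bromine, drawn with one configuration, and C6 bearing two hydrogens. The other product, `CC(=O)O`, is acetic acid.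

Both barriers count from the separated molecules, at B3LYP-D3(BJ)/def2-SVP, with geometries and harmonic frequencies of that level, as ideal gases at 298.15 K and 1 atm each; in this class two molecules meet at the saddle point. A Gibbs free energy of activation adds to the electronic barrier the changes in zero-point energy, thermal enthalpy and, times minus the temperature, entropy. 15.0 kcal/mol in electronic energy, 25.5 kcal/mol in free energy: a correction of +10.5 kcal/mol. The entropy term alone comes to +10.8 kcal/mol: at the saddle point two molecules move as one unit, and free motion has turned into vibration. Four in five of 177 counted reactions of the class show a correction from +10.2 kcal/mol to +11.8 kcal/mol, median +10.8 kcal/mol; here it lies inside that range. A margin of 1.0 kcal/mol around the electronic barrier plus 10.8 kcal/mol took in at least four in five of these reactions: keep it for a further reaction. 15.0 kcal/mol plus 10.8 kcal/mol makes 25.8 kcal/mol; computed: 25.5 kcal/mol; the gap, 0.3 kcal/mol, lies inside the margin.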